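Bonds to make and break in `CC(=O)[C:5]#[N+:4][O-:6].c1cncc([C:1]#[CH:2])c1>>CC(=O)[c:5]1[n:4][o:6][c:1](-c2cccnc2)[cH:2]1`, by label: C5-C2 and O6-C1 to make, none to break outright. As drawn, from left to right, this step is a 1,3-dipolar cycloaddition of a nitrile oxide to an alkyne.

The left-hand molecule is the nitrile oxide. Its reacting atoms are bonded in the sequence C5, N4, O6: C5 is triply bonded to N4, N4 carries the formal plus charge and O6 the formal minus charge. C5 also bears an acetyl group, attached through the carbonyl carbon. The right-hand molecule is a pyridine ring with an ethynyl group on a ring carbon meta to the ring nitrogen. In that group C1 is the inner alkyne carbon, bonded to the pyridine ring, and C2 is the terminal one, bearing the hydrogen. A triple bond joins C1 and C2.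

The pairing as drawn: C5, the acetyl-bearing end of the nitrile oxide, goes to the terminal carbon C2, and O6 goes to the ring-bearing carbon C1. At the saddle point the reacting atoms form a ring of five atoms. C5-N4 drops to a double bond. C2-C1 drops to a double bond. The pyridine nitrogen and the acetyl carbonyl are drawn unchanged on both sides.

The product is an isoxazole, a new five-membered ring of C5, N4, O6, C1 and C2, uncharged as drawn. In it C5 bears the acetyl group, C1 the pyridine ring and C2 its hydrogen, while N4 and O6 carry no substituent.

On geometries from B3LYP-D3(BJ)/def2-SVP throughout: electronic energies in the gas phase, with barriers from the separated molecules. From B3LYP/def2-SVP to B3LYP-D3(BJ)/def2-SVP this step's barrier goes from 9.6 kcal/mol to 4.4 kcal/mol: by -5.2 kcal/mol. That move has a median of -6.8 kcal/mol in its class (111 steps computed alike) and runs from -8.5 kcal/mol to -5.2 kcal/mol in eight of ten: this step lies at the upper edge of that span. The barrier at B3LYP/def2-SVP with the class's median added came within 1.7 kcal/mol of the barrier at B3LYP-D3(BJ)/def2-SVP in eight of ten or more of these steps: allow for as much on a next step of the class. For this step the sum is 2.8 kcal/mol and the barrier at B3LYP-D3(BJ)/def2-SVP 4.4 kcal/mol: 1.6 kcal/mol apart, within the allowance; without the median added the miss is 5.2 kcal/mol; this step is one of the 111 steps counted.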